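`C[C:8]1(C)[CH:3]=[CH:9][CH:7]=[C:2](c2cccc(Cl)c2)[S:5]1`

Two methyl groups sit on C8, the saturated ring carbon, and a phenyl ring with a chlorine at its meta position sits on C2, the other ring carbon bonded to sulfur. The step as drawn is `C[C:8]1(C)[CH:3]=[CH:9][CH:7]=[C:2](c2cccc(Cl)c2)[S:5]1>>C[C:8](C)=[CH:3]/[CH:9]=[CH:7]\[C:2](c1cccc(Cl)c1)=[S:5]`. As drawn, from left to right, this step is a six-electron ring opening of a 2H-thiopyran, in which the bond from sulfur to the saturated ring carbon breaks, to an open-chain thiocarbonyl compound with a cis middle double bond. The molecule on the left is a six-membered ring of five carbons and one sulfur, with two carbon-carbon double bonds in it. The molecule on the right is an open chain of the same atoms, with sulfur at one end and the two methyl groups at the other, and it carries three double bonds, two between carbons and one between carbon and sulfur. The single bond S5-C8 breaks, and no new bond forms between atoms that were unbonded on the left. The other changes lie in bonds that are present on both sides. C3-C9 drops to a single bond, and C7-C2 drops to a single bond. C8-C3 rises to a double bond, C9-C7 rises to a double bond, and S5-C2 rises to a double bond. C9-C7 is the cis double bond of the open chain. On the right, C8 is a double-bond carbon bearing both methyl groups, and C2 is the thiocarbonyl carbon bearing the chlorophenyl ring. Throughout this class one molecule becomes another; the two reaction energies told here are taken between the reactant and the product, each at its lowest located minimum, as the product side's energy less the reactant side's; everything here is at B3LYP-D3(BJ)/def2-SVP in the gas phase, the geometries and harmonic frequencies too; each species counts as an ideal gas at 1 atm, 298.15 K. For this step the calculation gives a reaction energy of 12.1 kcal/mol in electronic energy and of 9.4 kcal/mol in free energy: its correction is -2.7 kcal/mol. This correction is made of -0.1 kcal/mol in zero-point energy and thermal enthalpy and -2.6 kcal/mol in the entropy term. Taking every class together, over 14,077 computed steps in which one molecule becomes another, none larger than 26 non-hydrogen atoms, around a median of 0.0 kcal/mol, four in five of the corrections lie from -1.7 kcal/mol to +2.8 kcal/mol; without a class to go by, the estimate is the electronic reaction energy itself, give or take 2.8 kcal/mol. For the 290 steps counted in this class alone the correction has a median of -2.8 kcal/mol and spans -3.5 kcal/mol to -2.0 kcal/mol in four cases of five; this step lies inside that range. To estimate the reaction energy in free energy of a further step of this class, take 2.8 kcal/mol off its electronic reaction energy and allow 0.8 kcal/mol, that range's farthest reach from its median; both margins are on the correction between the two kinds of energy, neither on the level's own error. Here the rule by the count of molecules leaves 12.1 kcal/mol as it stands, and the calculation gives 9.4 kcal/mol: a gap of 2.7 kcal/mol, inside that rule's margin of 2.8 kcal/mol. With the class known, 12.1 kcal/mol less 2.8 kcal/mol comes to 9.3 kcal/mol, which leaves 0.1 kcal/mol to the computed 9.4 kcal/mol, inside the class's margin of 0.8 kcal/mol; the nearer estimate is the class's.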